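The ethyl member: `CC[N+:3](=[CH2:2])[O-:8].O=C(C(F)(F)F)[CH:4]=[CH2:9]>>CC[N:3]1[CH2:2][C@@H:4](C(=O)C(F)(F)F)[CH2:9][O:8]1`

The cyclopropyl member: `C1CC1[N+:3](=[CH2:2])[O-:8].O=C(C(F)(F)F)[CH:4]=[CH2:9]>>O=C(C(F)(F)F)[C@@H:4]1[CH2:2][N:3](C2CC2)[O:8][CH2:9]1`

One class holds both reactions shown: taken from left to right as drawn, either one is a 1,3-dipolar cycloaddition of a nitrone to an alkene.

Same in both the ethyl member and the cyclopropyl member: the alkene on the left-hand side, with a trifluoroacetyl group on C4 and a methylene end at C9. Beside it on the left stands the nitrone, a chain of C2, N3 and O8. C2 is a methylene carbon double-bonded to N3, N3 carries a formal positive charge, and O8 carries a formal negative charge. The right-hand side is a single neutral molecule, built on a five-membered ring that runs N3, C2, C4, C9, O8 and back to N3. Two new bonds close that ring: C2-C4 forms, and O8-C9 forms. C2-N3 drops to a single bond, and so does C4-C9. The formal charges on N3 and O8 are gone on the right. The one group that differs is the ethyl group of the ethyl member and the cyclopropyl group of the cyclopropyl member. On both sides it sits directly on N3. That puts it on an atom whose bond to C2 changes, and next to C2 and O8, the two nitrone atoms that take up the new bonds.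

Lower means more negative or less positive, and a lower member is named only where the two differ by more than 1.0 kcal/mol; one definition serves both members: right-hand side less left-hand side, taken between the separate, relaxed molecules of the two sides; the same structures, those optimised at B3LYP-D3(BJ)/def2-SVP, are used at both levels; only the level changes; the reaction energies stay electronic and in the gas phase.

The ethyl member has a reaction energy of -29.3 kcal/mol at B3LYP-D3(BJ)/def2-SVP, the cyclopropyl member one of -27.9 kcal/mol; the two differ by 1.4 kcal/mol, with the ethyl member the lower.

For the reaction energy at B3LYP-D3(BJ)/def2-TZVP the calculation returns -21.9 kcal/mol for the ethyl member and -21.4 kcal/mol for the cyclopropyl member; the two differ by 0.5 kcal/mol: too close to call.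

Run the cyclopropyl member's reaction forwards and the ethyl member's backwards, on paper: the energy of that exchange is the cyclopropyl member's reaction energy less the ethyl member's.

The step from B3LYP-D3(BJ)/def2-SVP to B3LYP-D3(BJ)/def2-TZVP changes the reaction energy of the ethyl member by +7.4 kcal/mol and that of the cyclopropyl member by +6.5 kcal/mol; that takes the difference from +1.4 kcal/mol to +0.5 kcal/mol: a change of 0.9 kcal/mol.

In this class, where 286 pairs of 353 reactions are counted, a pair's difference changes by a median of 0.6 kcal/mol, against 7.1 kcal/mol for a reaction energy alone, both as sizes; in eight pairs out of ten the change is 1.1 kcal/mol or less; ranking is possible at B3LYP-D3(BJ)/def2-SVP for 195 pairs: at B3LYP-D3(BJ)/def2-TZVP the ranking comes out the same in 176, opposite in none, too close to call in 19; that count includes this pair.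

Given a further pair from this class, the difference at B3LYP-D3(BJ)/def2-SVP is kept as the estimate at B3LYP-D3(BJ)/def2-TZVP, with 1.1 kcal/mol either way covering eight cases out of ten; the lower member stays the lower in 176 of 195 pairs that can be ranked; the 0.6 kcal/mol of a difference compares with 7.1 kcal/mol for a reaction energy on its own: at least double; the 1.1 kcal/mol reflects how the differences scatter, not how accurate either level is.

Held against that rule, this pair's difference changes by 0.9 kcal/mol, within the rule's 1.1 kcal/mol; the ranking that can be given at B3LYP-D3(BJ)/def2-SVP, with the ethyl member lower, is too close to call at B3LYP-D3(BJ)/def2-TZVP.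

How often such an estimate holds was counted on some computed cases of the class; for further cases it may hold less often.

On the same geometries the more reliable ωB97M-V/def2-TZVP gives reaction energies of -32.4 kcal/mol for the ethyl member and -32.1 kcal/mol for the cyclopropyl member.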